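What sits at the reacting atoms of this step, `[H]/[N:8]=[C:6](\C)[CH:2](N)[O:4]O>>C[C:6]1([O:4]O)[NH:8][CH:2]1N`? You find a methyl group on C6, an amino group and one hydrogen on C2, and one hydrogen on N8. A carbon-nitrogen bond forms, a carbon-oxygen bond forms, a carbon-oxygen bond breaks and a carbon-nitrogen double bond becomes a single bond: this step and the other members of its class, steps that start from one molecule, taken from a public data set and computed anew, share this pattern of bonds. The class takes in which changing bonds share an atom and leaves out all else in a structure; in size the members go up to 9 non-hydrogen atoms. What is the reactant, then? It is an open-chain imine: C6 is doubly bonded to N8 and singly bonded to C2. The oxygen O4 is attached to C2 and is bonded in turn to a second oxygen, the hydroxyl end of a hydroperoxy group. Which bonds change, and between which atoms? The C2-O4 bond breaks and the C6-O4 bond forms, which places the hydroperoxy group on C6. In the same step the C2-N8 bond forms, and C6-N8 drops to a single bond. At the saddle point, the reacting atoms form a ring of four atoms. What is new in the product? A three-membered aziridine ring closes through C2, C6 and N8. C6 now bears the hydroperoxy group beside its methyl group, and C2 bears N8 in place of O4. The geometries come from B3LYP-D3(BJ)/def2-SVP; the barriers, electronic energies in the gas phase, count from the minimum at the reactant end of the path. -0.3 kcal/mol: by so much this step's barrier moves from B3LYP/def2-SVP, 49.8 kcal/mol, to B3LYP-D3(BJ)/def2-SVP, 49.5 kcal/mol. The 74 steps of its class computed alike show -0.4 kcal/mol in the median for that change, eight of ten between -1.6 kcal/mol and +0.2 kcal/mol: this step lies inside that span. The class's median move is small, -0.4 kcal/mol, so it is the allowance that counts; for a next step computed alike expect the barrier at B3LYP-D3(BJ)/def2-SVP within 1.2 kcal/mol of its barrier at B3LYP/def2-SVP plus the class's median: eight of ten or more of the counted steps lay inside. Taken as it is, this step's barrier at B3LYP/def2-SVP misses the one at B3LYP-D3(BJ)/def2-SVP by 0.3 kcal/mol; with the median added the sum reads 49.4 kcal/mol and misses by 0.1 kcal/mol: within the allowance. This step is itself among the 74 steps counted.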